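Exam question: in the step `COC(=O)[C:5]1=[C:6](C2CC2)[CH2:7][N:9]=[N:8][CH2:3]1>>COC(=O)[C:5]([C:6](C1CC1)=[CH2:7])=[CH2:3].[N:9]#[N:8]`, where does the transition state lie, how high is the barrier, and what is the reaction energy?

C7-N9 and C3-N8 have to break, and the drawing shows no bond forming between atoms that start apart. Among the bonds already there, C7-C6 rises to a double bond, C5-C3 rises to a double bond, C6-C5 drops to a single bond, and N8-N9 rises to a triple bond.

The answer starts from the reactant, `COC(=O)[C:5]1=[C:6](C2CC2)[CH2:7][N:9]=[N:8][CH2:3]1`. It is a six-membered ring with two neighbouring nitrogen atoms joined by a double bond, and a carbon-carbon double bond across the ring from them. The ester group stands on C5 and the cyclopropyl group on C6. C3 is a methylene carbon between C5 and N8, and C7 is a methylene carbon between C6 and N9, so each of the two breaking bonds joins a methylene carbon to a nitrogen. With both gone, the ring is open: the two nitrogens leave as `N#N`, and the four carbons C3, C5, C6 and C7 remain as the chain of the diene `[CH2:3]=[C:5]([C:6](=[CH2:7])C1CC1)C(=O)OC`, with the ester group on C5 and the cyclopropyl group on C6 still in place.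

As drawn, from left to right, this step is a retro-Diels-Alder loss of dinitrogen from a 3,6-dihydropyridazine to a diene.

Everything beyond the drawing comes from the calculation. What follows is electronic energy at B3LYP-D3(BJ)/def2-SVP in the gas phase wherever nothing else is named, with each barrier counted from the minimum at the reactant end of the path. The bond orders are of Wiberg's kind, in the IAO basis and the charges are IAO charges. Along the path the bonds change in one stage.

Where does the transition state lie? The transition state lies at 30% of the stretch of the path in which the bonds change. For the pair C7-N9 and C3-N8, at 30% of the stretch of the path in which the bonds change the electronic energy at B3LYP-D3(BJ)/def2-SVP in the gas phase is 10.3 kcal/mol above the minimum at the reactant end of the path, with C7-N9 at 1.95 Å (bond order 0.51), C3-N8 at 1.74 Å (0.64).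

How high is the barrier? The climb to that point comes out as a 10.3 kcal/mol barrier in electronic energy above the minimum at the reactant end of the path at B3LYP-D3(BJ)/def2-SVP in the gas phase. Beside it stands a 13.3 kcal/mol barrier in electronic energy above the minimum at the reactant end of the path at ωB97M-V/def2-TZVP//B3LYP-D3(BJ)/def2-SVP in the gas phase.

How much of the bond change has taken place at the transition state? The two breaking bonds have made 39% of their change in bond order at the transition state, on average: by that measure (under 40% early, over 60% late) it is early; where it lies on the way, in per cent of the stretch, is another measure.

In the drawn products N9 is parted from C7 and N8 from C3. The same atom pairs give the next view, where at 95% of the stretch of the path in which the bonds change the electronic energy at B3LYP-D3(BJ)/def2-SVP in the gas phase is 17.4 kcal/mol below the minimum at the reactant end of the path, with C7-N9 at 2.54 Å (bond order 0.05), C3-N8 at 2.46 Å (0.06).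

At 95% of that stretch the path is not yet at its end: the energy there lies 12.3 kcal/mol above the minimum at the product end of the path. The step as a whole has a reaction energy of -29.7 kcal/mol in electronic energy between the minima at the two ends of the path at B3LYP-D3(BJ)/def2-SVP in the gas phase. For steps of this kind the more reliable ωB97M-V/def2-TZVP puts the reaction energy about 5 kcal/mol lower than B3LYP-D3(BJ)/def2-SVP does, which would make it about -35 kcal/mol for this step.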